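`C[B:5](C)[O:4][CH:2]=[CH2:9].COC(OC)[CH:7]=[O:6]`

Two methyl groups sit on boron B5 in `C[B:5](C)[O:4][CH:2]=[CH2:9]`, and B5 is tied through O4 to the vinyl carbon C2, whose other end is the methylene carbon C9. In `COC(OC)[CH:7]=[O:6]` the aldehyde carbon C7 bears one hydrogen and, next door, a carbon with two methoxy groups. The right side is one molecule, `COC(OC)[C@H:7]([CH2:9][CH:2]=[O:4])[O:6][B:5](C)C`. As drawn, from left to right, this step is an aldol addition of a boron enolate to an aldehyde over a ring of six in which boron passes from the enolate's oxygen to the aldehyde's. The ring of six runs through C9, C2, O4, B5, O6 and C7. Two bonds are new on the product side. C9-C7 forms, joining the methylene end of the enolate to the aldehyde carbon, and B5-O6 forms, putting the dimethylboryl group on the former aldehyde oxygen. One bond is gone: O4-B5 breaks. C2-O4 rises to a double bond, C9-C2 drops to a single bond, and O6-C7 drops to a single bond. C2 and O4 are now the carbonyl of a new aldehyde, and C9 is a methylene group between C2 and C7. C7 now carries four different groups, and the product is drawn with one configuration at that centre; neither reactant has such a centre as drawn.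

Each reaction energy is the difference between the separate, relaxed molecules of the two sides: what the product side has, less what the reactant side has; the class is one in which two molecules become one; the geometries, the harmonic frequencies and the energies all come from one level, B3LYP-D3(BJ)/def2-SVP in the gas phase. This step has an electronic reaction energy of -33.8 kcal/mol; with zero-point energy it stands at -30.6 kcal/mol: a correction of +3.2 kcal/mol. The correction is a change in zero-point energy, the energy that every vibration keeps even at absolute zero: where two molecules join, part of their translation and rotation turns into new vibrations, which add to the product side's zero-point energy. Leaving the class aside and counting all 30,156 computed steps in which two molecules become one, none larger than 28 non-hydrogen atoms, the median of the corrections is +4.5 kcal/mol and four in five fall between +3.4 kcal/mol and +5.6 kcal/mol; without a class to go by, the rule by the count of molecules gives the estimate: the electronic reaction energy plus 4.5 kcal/mol, with a margin of 1.1 kcal/mol. That margin comes from the classes counted, most of them cycloadditions, and holds less often outside them. For the 70 steps counted in this class alone the correction has a median of +4.2 kcal/mol and spans +3.3 kcal/mol to +4.8 kcal/mol in four cases of five; this step lies under that range. To estimate the reaction energy with zero-point energy of a further step of this class, add 4.2 kcal/mol to its electronic reaction energy and allow a margin of 0.9 kcal/mol (how far that range reaches from its median: at least four in five of the counted steps stay within that margin); a margin here is on the correction alone, not on the reaction energy's own accuracy. On this step, by the count of molecules alone, -33.8 kcal/mol plus 4.5 kcal/mol gives -29.3 kcal/mol, which lies 1.3 kcal/mol from the computed -30.6 kcal/mol: outside the count's margin of 1.1 kcal/mol. The class's rule, worked likewise: -33.8 kcal/mol plus 4.2 kcal/mol gives -29.6 kcal/mol, and that lies 1.0 kcal/mol from the computed -30.6 kcal/mol, outside the class's margin of 0.9 kcal/mol; on this step the class's rule is the closer of the two.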